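Notes to self. Start at the reactant end of the path, with the open chain exactly as drawn and every bond still at its starting order: `O=[C:4]=[CH:9]/[CH:2]=[C:6](/C1OCCO1)[CH:3]=[CH2:7]>>O=[C:4]1[CH2:7][CH:3]=[C:6](C2OCCO2)[CH:2]=[CH:9]1`. As drawn, from left to right, this step is a six-electron ring closure of a dienylketene to a cyclohexa-2,4-dienone.

Walk along the reactant. The ketene end is C4 and C9: oxygen is double-bonded to C4, and C4 is double-bonded to C9. C9 carries one hydrogen and a single bond to C2. C2 also has one hydrogen and is double-bonded to C6. C6 has no hydrogen; it carries the substituent and a single bond to C3. C3 has one hydrogen and is double-bonded to C7, a methylene end. So the chain's termini are C4 and C7, with C9, C2, C6 and C3 between them. Across the C2-C6 double bond, the drawn stereochemistry puts C9 on the same side as C3 and opposite the substituent.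

The substituent gets its own line. It is a dioxolane group: a five-membered ring of three carbons and two oxygens, attached through the carbon between the two oxygens. That attachment carbon has one hydrogen. On C6, the group stands next to both C2 and C3. Apart from the ketene oxygen, it is the only thing on the chain besides hydrogens.

Now the bond changes, read from the two drawn ends. C4-C7 forms, joining the termini, so a ring closes. Nothing breaks. The other five bonds on the list alternate around that new ring: C4-C9 drops to a single bond, C9-C2 rises to a double bond, C2-C6 drops to a single bond, C6-C3 rises to a double bond, and C3-C7 drops to a single bond.

The product is a six-membered all-carbon ring ketone. C4 keeps its oxygen and is now bonded to both C9 and C7. C7 is the methylene of the product, between C4 and C3. The double bonds of the product are C9-C2, attached directly to the carbonyl carbon, and C6-C3. The dioxolane group stays on C6, which stands opposite C4 across the product's ring.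

Energies are electronic, at B3LYP-D3(BJ)/def2-SVP in the gas phase, counted from the minimum at the reactant end of the path; how far a bond has come means the share made of its change in Wiberg bond order between the path's two ends. 6.7 kcal/mol is the barrier, -29.2 kcal/mol the reaction energy. At the saddle point C4-C7 measures 2.20 Å (bond order 0.29). 28%: so far the forming bond has come at the saddle point; over 94 steps of the class, computed alike, the median is 28%, and the middle eight tenths run from 25% to 29%: this step lies at that median. Up to a reaction energy of -28.2 kcal/mol, their median, these steps make up the more downhill half, with saddle points at a median of 27%; the other half at 28%: within a point of each other: in this class the two halves do not part; this step is of the more downhill half. Three classes, computed alike and ordered by their median reaction energies, each with that median and, behind it, the median of how far the bonds have come at its saddle points: a 1,3-dipolar cycloaddition of a sulfine (a thiocarbonyl oxide) to an alkyne, 405 steps: -57.5 kcal/mol, 30%; this step's class, 94 steps: -28.2 kcal/mol, 28%; a [2+2] cycloreversion of a beta-lactone to a ketene and a carbonyl compound, 143 steps: +25.4 kcal/mol, 62%. A next step of this step's class has 3 points to allow for around the class's median: eight of ten or more of its steps keep within that. At the more reliable ωB97M-V/def2-TZVP the median reaction energy for the 1,3-dipolar cycloaddition of a sulfine to an alkyne would be about -50 kcal/mol in place of -57.5 kcal/mol.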